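Study notes on one step, drawn as `CC[CH:1]=[N+:7]=[N-:2].CC[C:8]#[C:9]C>>CC[C@H:1]1[N:7]=[N:2][C:8](CC)=[C:9]1C`.

On seeing the structures, the forecaster pictured C1 as the nucleophilic end of the diazo unit. The step drawn here, read from left to right, is a 1,3-dipolar cycloaddition of a diazo compound to an alkyne. Here partner A is `CC[CH:1]=[N+:7]=[N-:2]`, which bears C1, N2 and N7, and partner B is `C[C:9]#[C:8]CC`, which bears C8 and C9.

Reading the drawing: C1 carries an ethyl group and a hydrogen, C8 an ethyl group, and C9 a methyl group. Two bonds form, C1-C9 and N2-C8, and they close a five-membered ring of C1, N7, N2, C8 and C9. C1-N7 drops to a single bond, and C9-C8 drops to a double bond.

Back to the forecast. The forecaster argued that the ethyl group on C1 would raise its donor character. It reasoned that C1-C9 should be more advanced than N2-C8 at the transition state. The forecaster expected a shorter C1-C9 distance and a longer N2-C8 distance at that point.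

For the barrier, the forecaster thought that the alkyl groups on C8 and C9 would make partner B a somewhat poorer acceptor. Those groups should push the barrier above that of a bare diazo compound with a bare alkyne. The forecaster assumed that a favourable orbital match between the diazo unit and the triple bond would keep the barrier in check. It guessed its value from those two opposing thoughts.

On the look of the transition state, the forecaster expected a strongly exothermic step, and it reasoned that this would pull the transition state toward the reactant side. The forecaster concluded from this and from loose forming bonds that the transition state would be early.

Now the calculation, one item at a time, geometry to start with. It locates a transition state with a single imaginary frequency of 428i cm-1, and the path has a single stage. Of the stretching of the two forming bonds in the imaginary mode, C1-C9 makes up 61%, and of the stretching of the two forming bonds in the imaginary mode, N2-C8 makes up 39%.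

The carbon-carbon contact comes out in the optimised structure as a C1-C9 distance of 2.28 Å at the transition state. The forecast of 2.25 Å for C1-C9 proved 0.03 Å too short, which counts as a hit. The nitrogen-carbon contact in the same structure is an N2-C8 distance of 2.32 Å. Regarding this second distance, the forecast of 2.45 Å for N2-C8 proved 0.13 Å too long, which counts as a hit. At the other end of the path, the ring has a C1-C9 distance of 1.50 Å at the product end of the path and an N2-C8 distance of 1.44 Å.

How far have the bonds come at the transition state? A note on terms for what comes next: charges are IAO charges and bond orders are Wiberg bond orders in the IAO basis, at B3LYP-D3(BJ)/def2-SVP. For the two new bonds, the bond order of C1-C9 at the transition state, 0.29, and that of N2-C8, 0.24, are about the same. Elsewhere in the ring the structure has a bond order of 1.30 for C1-N7 at the transition state, a bond order of 2.50 for C9-C8 and a bond order of 2.27 for N7-N2. C1-C9 has covered 29% of the way to its product bond order, and N2-C8 has covered 23% of the way to its product bond order. On average the two forming bonds stand at 26% of their change in bond order, and the blind forecast that the transition state would be early holds: the transition state is early.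

Next, the frontier orbitals of the separate partners. The diazo partner has the HOMO of partner A at -5.7 eV at B3LYP-D3(BJ)/def2-SVP and the LUMO of partner A at -1.2 eV at B3LYP-D3(BJ)/def2-SVP. The alkyne partner has the HOMO of partner B at -6.7 eV at B3LYP-D3(BJ)/def2-SVP and the LUMO of partner B at 1.2 eV at B3LYP-D3(BJ)/def2-SVP. Pairing them across the two molecules, the gap from the HOMO of partner B to the LUMO of partner A at B3LYP-D3(BJ)/def2-SVP, 5.5 eV, is smaller than the gap from the HOMO of partner A to the LUMO of partner B at B3LYP-D3(BJ)/def2-SVP, 6.9 eV. Charge moves in the calculation against the direction that the smaller gap suggests: partner A has given up 0.08 e of charge at the transition state, and partner B has taken up 0.08 e of charge at the transition state.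

Energy comes at the end of these notes. Unless something else is named, an energy here is an electronic energy at ωB97M-V/def2-TZVP on geometries from B3LYP-D3(BJ)/def2-SVP in the gas phase and a barrier is counted from the separated molecules. The step as a whole comes with a reaction energy of -58.9 kcal/mol between the separate, relaxed molecules of the two sides, in electronic energy at ωB97M-V/def2-TZVP//B3LYP-D3(BJ)/def2-SVP in the gas phase. The climb to the transition state comes out as a 17.3 kcal/mol barrier above the separated molecules, in electronic energy at ωB97M-V/def2-TZVP//B3LYP-D3(BJ)/def2-SVP in the gas phase. The blind forecast of 20.0 kcal/mol for the barrier in electronic energy above the separated molecules at ωB97M-V/def2-TZVP//B3LYP-D3(BJ)/def2-SVP in the gas phase proved 2.7 kcal/mol too high.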